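Look at the groups on the reacting atoms in `CC(=O)[C:7]#[N+:9][N-:4]C.Br[C:3]#[CH:1]>>CC(=O)[c:7]1[n:9][n:4](C)[cH:1][c:3]1Br`. C7 carries the acetyl group and stands in a triple bond to N9. N9 bears the formal positive charge, and its neighbour N4 bears the formal negative charge and a methyl group. That makes the left-hand partner a nitrile imine. The other partner is bromoacetylene: C3 carries the bromine, C1 carries a hydrogen, and a triple bond joins them.

Where are the ends of each partner? In the nitrile imine the chain runs C7, N9, N4, with N9 in the middle, so its ends are C7 and N4. The alkyne offers C3 and C1. Which end meets which? Read the product: C7 is bonded to C3, and N4 is bonded to C1. So C7-C3 forms, N4-C1 forms, and a ring closes through C7, N9, N4, C1 and C3. That ring has five atoms, and the product is a pyrazole.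

What becomes of the groups? Each stays on its atom: the acetyl group on C7, the methyl group on N4, the bromine on C3, the hydrogen on C1. The bromine therefore stands on the ring carbon next to the one with the acetyl group, and the hydrogen stands on the ring carbon next to the nitrogen with the methyl group. Nothing leaves, as every atom of the two partners is in the product. The formal charges on N9 and N4 are gone from the drawing, and the pyrazole is neutral at every atom.

Both new bonds belong to the same step, with one saddle point between the complex of the two partners and the pyrazole. How high is that saddle point?

Each number in a solvent rests on single points at the gas-phase geometries, in electronic energy at B3LYP-D3(BJ)/def2-SVP, and is set against the gas phase; the barrier is counted from the complex of the two partners; up to 0.5 kcal/mol counts as about the same. The calculation gives this step a barrier of 12.7 kcal/mol in the gas phase. Acetonitrile lowers the barrier by 0.5 kcal/mol in the conductor-like model and lowers it by 0.8 kcal/mol in SMD: the first counts as about the same as in the gas phase. Toluene lowers the barrier by 0.3 kcal/mol in the conductor-like model and lowers it by 0.1 kcal/mol in SMD: both count as about the same as in the gas phase. Between the two solvents in the conductor-like model the barrier differs by 0.2 kcal/mol, which counts as about the same. The charges are IAO charges. The labelled atoms are, as drawn, C7, N9 and N4 of the nitrile imine and C3 and C1 of the alkyne; C7-C3 and N4-C1 form, and C7-N9 and C3-C1, both triple as drawn in the partners, become bonds of the ring. Signs aside, the labelled atoms bear 0.18 e less charge at the transition state than at the reactant end of the path. Take 100 steps computed alike whose labelled atoms bear over 0.10 e less charge, signs aside, at the transition state: acetonitrile in the conductor-like model lowers the barrier in 31 of them, leaves it about the same in 36 and raises it in 33; this step is among the 36 with about the same barrier; in SMD acetonitrile lowers this step's barrier.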